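Start with the groups that sit next to the metal, in this step: `[Pd:3]([Cl:5])([C@H:4](C(=O)OC)[CH2:6]c1ccc(=O)n(-c2ccccc2C)c1)<-[P:1](C1CCCCC1)(c1c(cccc1)-c1c(cccc1OC)OC)C1CCCCC1>>[PdH:3]<-1([Cl:5])(<-[P:1](C2CCCCC2)(C2CCCCC2)c2c(-c3c(OC)cccc3OC)cccc2)<-[CH:4](=[CH:6]1c1cn(-c2ccccc2C)c(cc1)=O)C(=O)OC` At the start Pd3 bears a dimethoxybiphenylyl dicyclohexylphosphine and chloride. The remaining neighbour of Pd3 is C4, an alkyl carbon that carries a methyl ester and C6. C6 in turn holds H6 and a six-membered ring with a carbonyl, and the nitrogen of that ring bears a methylphenyl group. The step is the loss of a beta hydrogen from a palladium alkyl to the metal. Which atoms move? By the drawing, Pd3-H6 forms, and C6-H6 breaks; C6 joins Pd3 as part of the bound alkene. The ester stays on C4 and the ring stays on C6 from start to end, and Cl5 and P1 stay on Pd3. Behind both energies and geometries stands a neural network potential, OrbMol v2. Now for the questions the drawing leaves open. What holds H6 before it moves? At the start H6 and C6 are held by Pd3 in an agostic contact, which the drawing omits. Where do the groups stand around the metal? At the start C4 stands across Pd3 from P1, at the end the former H6 from Cl5; rearranged forms were left out. How do the ester and the ring lie on the alkene? At the end the two groups on the bound alkene stand on opposite sides of the double bond.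

Now follow the shape, and keep your eye on H6, the atom that travels. C6-H6 moves from 1.24 Å in the reactant form to 1.67 Å at the saddle. Pd3-H6 is 1.55 Å in the transition state and 1.53 Å in the product form. The angle C6-H6-Pd3 passes from 90° in the transition structure to 72° in the product form. What happens to the carbon frame meanwhile? Pd3-C6 is 2.30 Å in the reactant form and 2.27 Å at the saddle point. At the saddle point Pd3-C4 reads 2.15 Å; it is 2.05 Å in the reactant form and 2.29 Å in the product form. C4-C6 is 1.47 Å in the reactant form, 1.40 Å at the saddle point and 1.36 Å in the product form. And the other groups on the metal? Pd3-P1 is 2.36 Å in the reactant form, 2.31 Å in the transition structure and 2.26 Å in the product form. Pd3-Cl5 is 2.33 Å in the reactant form, 2.37 Å at the saddle and 2.41 Å in the product form.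

OrbMol v2 imitates ωB97M-V/def2-TZVPD; a small network trained at that level on like steps corrected its electronic energies. What does the step cost you? Barriers count from the starting form, in gas-phase electronic energy. You pay a climb of 2.2 kcal/mol to the saddle point. A single initial conformer lies behind the barrier. The end lies at -0.6 kcal/mol against the start, which counts as level. How do you read these energies? In one direction, forward or back, the barrier lies near the method's error. Electronic energies include no zero-point energy, and a hydrogen moves in this step. The remaining steps of the cycle were not calculated.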